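The diene `[CH2:5]=[CH:8]/[CH:4]=[CH:7]/Cl` carries a chlorine on C7, one end of its four-carbon chain; the other end, C5, is a plain methylene. The alkene `[CH2:2]=[C:3](Br)C(=O)OC` has both a bromine and a methyl ester group on C3, while C2 is an unsubstituted methylene. In the product `COC(=O)[C@@:3]1(Br)[CH2:5][CH:8]=[CH:4][C@H:7](Cl)[CH2:2]1` C5-C3 and C7-C2 are new bonds, so a six-membered carbocycle closes. C8-C4 rises to a double bond. C5-C8, C4-C7 and C3-C2 each drop to a single bond. At the saddle point the reacting atoms form a ring of six, in the exo arrangement with the diene s-cis.

How high is this saddle point, and against what is it counted? One convention has to be fixed at the start: the level is ωB97M-V/def2-TZVP//B3LYP-D3(BJ)/def2-SVP in the gas phase and the energies are given in electronic energy, unless something else is named; a barrier is counted from the separated molecules. Under that convention the calculation finds a barrier in electronic energy above the separated molecules at ωB97M-V/def2-TZVP//B3LYP-D3(BJ)/def2-SVP in the gas phase that comes to 17.9 kcal/mol.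

What happens once the vibrations are let in? With the vibrational ground state included, the computed value is a barrier in electronic energy with zero-point energy above the separated molecules at ωB97M-V/def2-TZVP//B3LYP-D3(BJ)/def2-SVP in the gas phase that comes to 19.5 kcal/mol. Thermal terms come next, and they lead to a barrier in enthalpy above the separated molecules at ωB97M-V/def2-TZVP//B3LYP-D3(BJ)/def2-SVP in the gas phase that comes to 18.9 kcal/mol.

What does the free energy say? The harmonic treatment yields a barrier in free energy (harmonic, 1 atm) above the separated molecules at ωB97M-V/def2-TZVP//B3LYP-D3(BJ)/def2-SVP in the gas phase that comes to 33.0 kcal/mol.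

How are the softest vibrations to be handled? In the treatment after Grimme, the entropy of every vibration is interpolated between that of a harmonic oscillator and that of a free rotor, leaning toward the rotor as the vibration gets softer, while zero-point energy and enthalpy remain harmonic. For this step it leads to a barrier in free energy (low modes after Grimme, 1 atm) above the separated molecules at ωB97M-V/def2-TZVP//B3LYP-D3(BJ)/def2-SVP in the gas phase that comes to 33.7 kcal/mol.

Which standard state is meant? With the same handling of the soft vibrations, the other standard state corresponds to a barrier in free energy (low modes after Grimme, 1 M) above the separated molecules at ωB97M-V/def2-TZVP//B3LYP-D3(BJ)/def2-SVP in the gas phase that comes to 31.8 kcal/mol.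

What do other levels give on the same geometries? Side by side, with the saddle point and the minima on both sides kept as optimised at B3LYP-D3(BJ)/def2-SVP, the barrier in electronic energy above the separated molecules in the gas phase comes to 11.4 kcal/mol at B3LYP-D3(BJ)/def2-SVP, 14.2 kcal/mol at M06-2X/6-31G(d), 12.8 kcal/mol at PBE0-D3(BJ)/def2-TZVP and 17.9 kcal/mol at ωB97M-V/def2-TZVP. Against the geometry's own level, in electronic energy in the gas phase, the change from B3LYP-D3(BJ)/def2-SVP to M06-2X/6-31G(d)//B3LYP-D3(BJ)/def2-SVP raises the barrier, counted from the separated molecules, by 2.8 kcal/mol. Likewise, in electronic energy in the gas phase, the change from B3LYP-D3(BJ)/def2-SVP to PBE0-D3(BJ)/def2-TZVP//B3LYP-D3(BJ)/def2-SVP raises the barrier, counted from the separated molecules, by 1.3 kcal/mol.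

What does a surrounding medium do? For the one continuum model of acetonitrile, going from the gas phase to a conductor-like polarizable continuum model of acetonitrile at B3LYP-D3(BJ)/def2-SVP, in electronic energy, moves the barrier, counted from the separated molecules, by 0.5 kcal/mol, which counts as about the same; for the other, going from the gas phase to the SMD (solvation model based on density) continuum model of acetonitrile at B3LYP-D3(BJ)/def2-SVP, in electronic energy, moves the barrier, counted from the separated molecules, by 0.1 kcal/mol, which counts as about the same. As for toluene, going from the gas phase to a conductor-like polarizable continuum model of toluene at B3LYP-D3(BJ)/def2-SVP, in electronic energy, moves the barrier, counted from the separated molecules, by 0.3 kcal/mol, which counts as about the same, and going from the gas phase to the SMD (solvation model based on density) continuum model of toluene at B3LYP-D3(BJ)/def2-SVP, in electronic energy, moves the barrier, counted from the separated molecules, by 0.1 kcal/mol, which counts as about the same.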